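`CC(=O)[N-:2][N+:9](C)=[CH2:6].Fc1ccc([C:7]#[CH:4])cc1>>CC(=O)[N:2]1[N:9](C)[CH2:6][C:7](c2ccc(F)cc2)=[CH:4]1`

`CC(=O)[N-:2][N+:9](C)=[CH2:6].c1ccc([C:7]#[CH:4])nc1>>CC(=O)[N:2]1[N:9](C)[CH2:6][C:7](c2ccccn2)=[CH:4]1`

The pair shown is made of two reactions of a single class: from left to right as drawn, a 1,3-dipolar cycloaddition of an azomethine imine to an alkyne each time.

The 4-fluorophenyl member and the 2-pyridyl member share one left-hand molecule, the azomethine imine, and the same changes of bonding. In that molecule N2 carries the acetyl group and a formal negative charge, N9 carries a methyl group and a formal positive charge, and N9 is doubly bonded to the methylene carbon C6. The other molecule on the left-hand side is a terminal alkyne, with C4 bearing hydrogen and C7 bearing an aromatic ring. On the right-hand side of each reaction stands one molecule, with a five-membered ring of N2, N9, C6, C7 and C4. Two bonds are new there: C6-C7 forms, and N2-C4 forms. No pair of atoms loses its bond outright. C6-N9 drops to a single bond, C7-C4 is triple on the left-hand side and double on the right-hand side, and the formal charges on N2 and N9 are gone. The one changed group is the aromatic ring on C7. In the 4-fluorophenyl member it is a benzene ring with fluorine para to C7; in the 2-pyridyl member it is a pyridine ring whose nitrogen stands next to the ring carbon bonded to C7. On both sides of each reaction this group sits directly on C7, an atom whose bonds change, and it lies one atom removed from C4; on the right-hand side it also lies one atom removed from C6.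

What is compared throughout is the electronic reaction energy in the gas phase; for both members the reaction energy is taken between the separate, relaxed molecules of the two sides, right-hand side less left-hand side; structures are not part of the comparison: reactants and products are those optimised at B3LYP-D3(BJ)/def2-SVP for both levels; lower means further towards the negative; at 1.0 kcal/mol or less apart, two reaction energies are too close to call. At B3LYP/def2-SVP the 4-fluorophenyl member shows a reaction energy of -57.7 kcal/mol, the 2-pyridyl member one of -63.0 kcal/mol: a difference of 5.3 kcal/mol, and the 2-pyridyl member lies lower. Taken at B3LYP-D3(BJ)/def2-SVP, the reaction energy is -65.8 kcal/mol in the 4-fluorophenyl member's case and -70.9 kcal/mol in the 2-pyridyl member's: a difference of 5.1 kcal/mol, and the 2-pyridyl member lies lower. The difference, the 2-pyridyl member's reaction energy less the 4-fluorophenyl member's, is what a formal exchange would cost or give: the 2-pyridyl member's reaction forwards together with the 4-fluorophenyl member's backwards. Putting B3LYP-D3(BJ)/def2-SVP in place of B3LYP/def2-SVP shifts the 4-fluorophenyl member's reaction energy by -8.1 kcal/mol and the 2-pyridyl member's by -7.9 kcal/mol; that takes the difference from -5.3 kcal/mol to -5.1 kcal/mol: a change of 0.2 kcal/mol. In this class, where 79 pairs of 92 reactions are counted, the median shift of a reaction energy is 7.5 kcal/mol in size, the median change of a difference 0.7 kcal/mol; eight in ten differences change by 1.0 kcal/mol or less; a lower member can be named at B3LYP/def2-SVP in 63 pairs: at B3LYP-D3(BJ)/def2-SVP the same member is lower in 55, the other in none, and the call is too close in 8; that count includes this pair. Given a further pair from this class, estimate the difference at B3LYP-D3(BJ)/def2-SVP by the one at B3LYP/def2-SVP; eight times out of ten the two lie within 1.0 kcal/mol; in 55 of the 63 ranked pairs the lower member stays the same; single reaction energies are shifted at least twice as much, 7.5 kcal/mol against 0.7 kcal/mol in the median; whether either level is right in itself, these counts do not say. The rule, applied to this pair, misses by 0.2 kcal/mol, within the 1.0 kcal/mol allowed; and the 2-pyridyl member keeps the lower reaction energy from B3LYP/def2-SVP to B3LYP-D3(BJ)/def2-SVP.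

How often such an estimate holds was counted on some computed cases of the class; for further cases it may hold less often.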